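Question: which bonds change in the step `O=[N+]([O-])c1cccc(C[C:4]#[CH:9])c1.Cl[B:5](Cl)[Cl:7]>>O=[N+]([O-])c1cccc(C/[C:4](=[CH:9]/[Cl:7])[B:5](Cl)Cl)c1`, and what margin goes with an estimate of the reaction energy of a further step of its class?

On the left, C9 is the terminal carbon of an alkyne and carries one hydrogen, while C4, the internal alkyne carbon, is tied through a methylene group to a benzene ring with a nitro group meta to that methylene group. The second molecule is boron trichloride: B5 carries three chlorine atoms, and Cl7 is the one that reacts.

The step drawn here, read from left to right, is a haloboration of an alkyne, boron and the halogen adding to one side over four centres.

The four centres are C4, C9, B5 and Cl7. The right side holds one molecule, an alkenyl dichloroborane that is also a vinyl chloride. Two bonds are new in it: C4-B5 forms at the internal carbon, the one bearing the methylene group, and C9-Cl7 forms at the terminal carbon. One bond is gone: B5-Cl7 breaks, which leaves boron with two chlorine atoms in place of three. B5 and Cl7, bonded to each other on the left, stand on neighbouring carbons on the right. C4-C9, the triple bond of the alkyne, drops to a double bond. C9 bears Cl7 and its hydrogen, and the drawn double bond has Cl7 trans to the methylene group on C4.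

Energies, geometries and harmonic frequencies alike come from B3LYP-D3(BJ)/def2-SVP, gas phase; the class is one in which two molecules become one; for both reaction energies the reactant side's energy is taken off the product side's: a difference between the separate, relaxed molecules of the two sides; free energies are for ideal gases at 298.15 K, each species at 1 atm; the entropy term of a correction is minus that temperature times the change of entropy, so a loss of entropy gives it a plus sign. For this step the calculation gives a reaction energy of -21.6 kcal/mol in electronic energy and of -6.9 kcal/mol in free energy: its correction is +14.7 kcal/mol. +12.2 kcal/mol is the entropy term by itself: two freely moving molecules have become one, which trades translation and rotation for vibration; zero-point energy and thermal enthalpy make up the other +2.5 kcal/mol of the correction. Across all classes, over 30,148 computed steps in which two molecules become one (none larger than 28 non-hydrogen atoms), +18.1 kcal/mol is the median correction, and from +16.0 kcal/mol to +19.8 kcal/mol lie four in five; without a class to go by, the rule by the count of molecules gives the estimate: the electronic reaction energy plus 18.1 kcal/mol, with a margin of 2.1 kcal/mol. That margin comes from the classes counted, most of them cycloadditions, and does not hold for every class: many steps that join two molecules add only about 15 kcal/mol. For the 87 steps counted in this class alone the correction has a median of +13.9 kcal/mol and spans +12.8 kcal/mol to +15.1 kcal/mol in four cases of five; the step told here stands inside that range. The class's own rule puts the reaction energy in free energy of a further step of the class at its electronic reaction energy plus 13.9 kcal/mol, margin 1.2 kcal/mol, that range's farthest reach from its median, which covers at least four in five of the counted steps; both margins are on the correction between the two kinds of energy, neither on the level's own error. For this step the count of molecules alone leads to -3.5 kcal/mol, the calculation to -6.9 kcal/mol: a gap of 3.4 kcal/mol, outside the count's margin of 2.1 kcal/mol. The class's rule on this step: -21.6 kcal/mol plus 13.9 kcal/mol gives -7.7 kcal/mol, which lies 0.8 kcal/mol from the computed -6.9 kcal/mol, inside the class's margin of 1.2 kcal/mol; the nearer estimate is the class's.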